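Which bonds have to change in `FC(F)[c:1]1nc[cH:7][n:5][n:6]1.O=[N+]([O-])c1cccc([C:2]#[CH:3])c1>>O=[N+]([O-])c1cccc(-[c:2]2[c:1](C(F)F)nc[cH:7][cH:3]2)c1.[N:5]#[N:6]`? C1-C2 and C7-C3 have to form, while C1-N6 and N5-C7 have to break. In the six-membered ring of `FC(F)[c:1]1nc[cH:7][n:5][n:6]1`, C1 carries the difluoromethyl group and is bonded to N6, and N5 links N6 to C7. In the alkyne `[CH:3]#[C:2]c1cccc([N+](=O)[O-])c1`, C2 carries the nitrophenyl ring and C3 carries hydrogen. N5 and N6 leave as `N#N`, and the six-membered ring of `O=[N+]([O-])c1cccc(-[c:2]2[cH:3][cH:7]cn[c:1]2C(F)F)c1` holds C2 and C3 in their place.

As drawn, from left to right, this step is a Diels-Alder reaction of a triazine or pyridazine with an alkyne in which dinitrogen leaves in the same kinetic step. From the saddle point the path followed at this level leads down to the aromatic ring and dinitrogen and passes the bicyclic adduct's geometry without stopping at a minimum.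

What has to be known next? The saddle point and the minima on both sides were optimised at B3LYP-D3(BJ)/def2-SVP, and every other level here is a single point on those geometries. Two questions stay open. How high is the barrier, and how far does its number differ from level to level? For the numbers that come, unless something else is named, an energy here is an electronic energy at B3LYP-D3(BJ)/def2-SVP in the gas phase and a barrier is counted from the separated molecules.

What does a change of basis set alone do to the barrier? With B3LYP-D3(BJ)/def2-SVP as the reference, B3LYP-D3(BJ)/def2-TZVP//B3LYP-D3(BJ)/def2-SVP gives a barrier, counted from the separated molecules, that is 5.5 kcal/mol higher, in electronic energy in the gas phase.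

What comes with a change of method? With B3LYP-D3(BJ)/def2-SVP as the reference, M06-2X/6-311+G(d,p)//B3LYP-D3(BJ)/def2-SVP gives a barrier, counted from the separated molecules, that is 4.7 kcal/mol higher, in electronic energy in the gas phase. Does another basis set with that method carry a shift of its own? With B3LYP-D3(BJ)/def2-SVP as the reference, M06-2X/def2-TZVP//B3LYP-D3(BJ)/def2-SVP gives a barrier, counted from the separated molecules, that is 7.4 kcal/mol higher, in electronic energy in the gas phase.

Two levels remain to be tested. With B3LYP-D3(BJ)/def2-SVP as the reference, ωB97M-V/def2-TZVP//B3LYP-D3(BJ)/def2-SVP gives a barrier, counted from the separated molecules, that is 7.1 kcal/mol higher, in electronic energy in the gas phase. The last of them still has to be checked on its own. With B3LYP-D3(BJ)/def2-SVP as the reference, ωB97X-D/def2-SVP//B3LYP-D3(BJ)/def2-SVP gives a barrier, counted from the separated molecules, that is 4.3 kcal/mol higher, in electronic energy in the gas phase.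

A shift gives a difference and leaves the height itself open, so a sceptic asks for the barriers. The calculation starts from a barrier that comes to 17.6 kcal/mol above the separated molecules, in electronic energy at B3LYP-D3(BJ)/def2-SVP in the gas phase. Next in the same order stands a barrier that comes to 23.1 kcal/mol above the separated molecules, in electronic energy at B3LYP-D3(BJ)/def2-TZVP//B3LYP-D3(BJ)/def2-SVP in the gas phase. The step then shows a barrier that comes to 22.3 kcal/mol above the separated molecules, in electronic energy at M06-2X/6-311+G(d,p)//B3LYP-D3(BJ)/def2-SVP in the gas phase. Another entry is a barrier that comes to 25.0 kcal/mol above the separated molecules, in electronic energy at M06-2X/def2-TZVP//B3LYP-D3(BJ)/def2-SVP in the gas phase. The computed saddle point also has a barrier that comes to 24.7 kcal/mol above the separated molecules, in electronic energy at ωB97M-V/def2-TZVP//B3LYP-D3(BJ)/def2-SVP in the gas phase. The barriers close with a barrier that comes to 21.9 kcal/mol above the separated molecules, in electronic energy at ωB97X-D/def2-SVP//B3LYP-D3(BJ)/def2-SVP in the gas phase.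

One question is left: what separates the two sides of the reaction, the reactants from the aromatic ring and dinitrogen? The calculation assigns the step a -100.9 kcal/mol reaction energy between the separate, relaxed molecules of the two sides, in electronic energy at B3LYP-D3(BJ)/def2-SVP in the gas phase. In the same order of levels come a -98.5 kcal/mol reaction energy between the separate, relaxed molecules of the two sides, in electronic energy at B3LYP-D3(BJ)/def2-TZVP//B3LYP-D3(BJ)/def2-SVP in the gas phase and a -101.7 kcal/mol reaction energy between the separate, relaxed molecules of the two sides, in electronic energy at M06-2X/6-311+G(d,p)//B3LYP-D3(BJ)/def2-SVP in the gas phase. Then stand a -100.4 kcal/mol reaction energy between the separate, relaxed molecules of the two sides, in electronic energy at M06-2X/def2-TZVP//B3LYP-D3(BJ)/def2-SVP in the gas phase and a -101.9 kcal/mol reaction energy between the separate, relaxed molecules of the two sides, in electronic energy at ωB97M-V/def2-TZVP//B3LYP-D3(BJ)/def2-SVP in the gas phase. The series closes with a -102.9 kcal/mol reaction energy between the separate, relaxed molecules of the two sides, in electronic energy at ωB97X-D/def2-SVP//B3LYP-D3(BJ)/def2-SVP in the gas phase.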